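How does the ketene in this drawing take up acetylene, and which new bond comes into being sooner?

Let us start with the drawing: `F[C:6]([CH:5]=[C:8]=[O:9])=[O:1].[CH:4]#[CH:10]>>F[c:6]1[cH:5][c:8](=[O:9])[cH:10][cH:4][o:1]1`. O1 sits on C6, and C6 carries the fluorine. C6 is also joined to C5, which bears one hydrogen. C5 is double-bonded to C8, and C8 is double-bonded to O9. Acetylene brings C4 and C10, joined by a triple bond and each carrying one hydrogen. Two new bonds form, O1-C4 and C8-C10. The ring drawn in the product has six atoms. The step drawn here, read from left to right, is a [4+2] cycloaddition of an alpha-oxoketene with an alkyne to a 4H-pyran-4-one.

Before any numbers, consider what a forecaster made of these structures. The forecaster pictured O1, C6, C5 and C8 as a four-atom conjugated unit, with acetylene as the two-atom partner. The forecaster reasoned that the two ends of this unit were very different. The forecaster judged C8 to be a strongly electrophilic and open site. The forecaster judged O1 to be a weak bonding partner for an acetylenic carbon. So C8-C10 should change before O1-C4. Acetylene should raise the barrier as a poor, unpolarized partner with a stiff triple bond. The electrophilic ketene carbon should lower it again. The forecaster expected a central transition state, since the ketene carbon would engage early and acetylene would distort only moderately. No intermediate-like plateau should appear, so the forecaster expected a single stage.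

Now to the calculation. For the numbers, the level is B3LYP-D3(BJ)/def2-SVP in the gas phase and the energies are given in electronic energy, unless something else is named; a barrier is counted from the complex of the two partners. For the bonds, by bond order is meant the Wiberg bond order in the IAO basis.

Follow the reaction from the reactant end and watch O1-C4 and C8-C10. 24% into the stretch of the path in which the bonds change, the electronic energy at B3LYP-D3(BJ)/def2-SVP in the gas phase stands at 18.9 kcal/mol above the complex of the two partners; O1-C4 is 2.28 Å long (bond order 0.10), C8-C10 is 2.16 Å long (0.25).

Where does the transition state lie? The transition state lies at 34% of the stretch of the path in which the bonds change.

For the height of the climb, the calculation offers a barrier in electronic energy above the complex of the two partners at ωB97M-V/def2-TZVP//B3LYP-D3(BJ)/def2-SVP in the gas phase that comes to 26.7 kcal/mol. Beside it stands a barrier in electronic energy above the complex of the two partners at B3LYP-D3(BJ)/def2-SVP in the gas phase that comes to 20.0 kcal/mol. The blind forecast of 27.0 kcal/mol for the barrier in electronic energy above the complex of the two partners at B3LYP-D3(BJ)/def2-SVP in the gas phase lies 7.0 kcal/mol over the calculated value.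

How far have the forming bonds come at that saddle point? The blind forecast that the transition state would be central does not hold: the two forming bonds have made 25% of their change in bond order at the transition state, on average: by that measure (under 40% early, over 60% late) it is early; where it lies on the way, in per cent of the stretch, is another measure.

Do the two bonds change together or one after the other? The blind forecast that C8-C10 would change before O1-C4 along the path holds: along the path C8-C10 changes before O1-C4. In numbers, C8-C10 reaches half of its change at 45% of the stretch of the path in which the bonds change, and O1-C4 reaches half of its change at 61% of that stretch.

How many stages does the path have? The blind forecast that the path would run in one stage holds: the path has a single stage.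

Then take the same two bonds, O1-C4 and C8-C10, again: 73% into the stretch of the path in which the bonds change, the electronic energy at B3LYP-D3(BJ)/def2-SVP in the gas phase stands at 6.1 kcal/mol below the complex of the two partners; O1-C4 is 1.83 Å long (bond order 0.70), C8-C10 is 1.62 Å long (0.89).

Mind the distance: the point at 73% of that stretch is not the path's end: its energy stands 40.2 kcal/mol above the minimum at the product end of the path. The step as a whole shows a reaction energy of -46.3 kcal/mol in electronic energy between the minima at the two ends of the path at B3LYP-D3(BJ)/def2-SVP in the gas phase.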